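`COC(=O)[C:6]1=[C:10](C(F)F)[C@@H:7]2[CH:2]=[CH:3][C@H:8]1[CH2:4][CH2:11]2`

What does the step below do to its bonds, and what does the calculation give for it? The methyl ester on C6 stands next to C8 and the difluoromethyl group on C10 next to C7, the reacting bridgehead carbons of `COC(=O)[C:6]1=[C:10](C(F)F)[C@@H:7]2[CH:2]=[CH:3][C@H:8]1[CH2:4][CH2:11]2>>COC(=O)[c:6]1[c:10](C(F)F)[cH:7][cH:2][cH:3][cH:8]1.[CH2:4]=[CH2:11]`. The step drawn here, read from left to right, is a retro-Diels-Alder loss of an alkene from a bicyclooctadiene to an arene. In the reactant, C7 and C8 each carry one hydrogen and are joined by three two-carbon bridges. One bridge is C10 and C6, joined by a double bond and bearing the two groups. The second is C2 and C3, also joined by a double bond, with one hydrogen on each carbon. The third is C4 and C11, two methylene carbons joined by a single bond, with C11 attached to C7 and C4 attached to C8. The product side holds two separate molecules. The first, `COC(=O)[c:6]1[cH:8][cH:3][cH:2][cH:7][c:10]1C(F)F`, is a methyl benzoate with the difluoromethyl group on the ring carbon beside the one bearing the ester; its six ring atoms are C6, C10, C7, C2, C3 and C8. The second, `[CH2:4]=[CH2:11]`, is ethene, made up of C4 and C11. Two bonds break: C7-C11 and C8-C4. The drawing shows no new link between atoms that were apart in the reactant. C4-C11 rises to a double bond. The double bonds C10-C6 and C3-C2 and the single bonds C7-C10, C7-C2, C6-C8 and C8-C3 all become bonds of the benzene ring. A reaction energy is the difference between the separate, relaxed molecules of the two sides; both levels are run on one set of geometries, from B3LYP-D3(BJ)/def2-SVP; electronic energies in the gas phase are used throughout. For this step the calculation gives a reaction energy of 2.5 kcal/mol at B3LYP-D3(BJ)/def2-SVP and of 5.5 kcal/mol at ωB97M-V/def2-TZVP: a shift of +3.0 kcal/mol. In this class, with 149 steps counted, the same change of level shifts the reaction energy by +3.6 kcal/mol in the median, by +2.4 kcal/mol to +5.3 kcal/mol in eight of ten; among those counted, this step lies inside that span. As to a further step of the class, the reaction energy at ωB97M-V/def2-TZVP is estimated as the one at B3LYP-D3(BJ)/def2-SVP plus 3.6 kcal/mol, usually to within 1.7 kcal/mol, as far as that span reaches from the median; the margin tells how well the one level can stand in for the other in this class, not how accurate either is. Worked on this step, 2.5 kcal/mol plus 3.6 kcal/mol makes 6.1 kcal/mol; the calculation at ωB97M-V/def2-TZVP has 5.5 kcal/mol, 0.6 kcal/mol away, inside the margin.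

How often such an estimate holds was counted on some computed cases of the class; for further cases it may hold less often.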